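`C/[CH:9]=[CH:4]/[CH:5]=[CH2:2].O=C/[CH:6]=[CH:3]/C(F)(F)F`

The dienophile in all four members is `O=C/[CH:6]=[CH:3]/C(F)(F)F`: C6 bears the aldehyde group and C3 bears the trifluoromethyl group, one group on each carbon of the reacting double bond. On the diene, C2 is a bare methylene end, and the other end, C9, carries the group that varies. The methyl member is `C/[CH:9]=[CH:4]/[CH:5]=[CH2:2].O=C/[CH:6]=[CH:3]/C(F)(F)F>>C[C@@H:9]1[CH:4]=[CH:5][CH2:2][C@@H:3](C(F)(F)F)[C@@H:6]1C=O`. Two bonds form, C2-C3 and C9-C6, and the reacting atoms form a ring of six atoms at the transition state. C3-C6, C2-C5 and C4-C9 each drop to a single bond, and C5-C4 rises to a double bond. The product holds a ring of six carbons, with the varied group on C9 and the aldehyde group on the neighbouring C6.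

The varied group is the one difference between the members. The atom bound to C9 is carbon in `C=C/C=C/C`, oxygen in `C=C/C=C/OC`, sulfur in `C=C/C=C/SC` and nitrogen in `C=C/C=C/[N+](=O)[O-]`. The methoxy and methylthio groups form a pair: each is attached through a two-bonded atom that carries a methyl group. The nitro group stands apart, with a formally positive nitrogen and two oxygens, one of them formally negative.

From the structures the forecaster reasoned that the dienophile would be strongly electron-poor. It reasoned that the diene would supply the filled orbital and the dienophile the empty one. The forecaster argued that a donor on C9 would push density to C2 and would lower the barrier. The forecaster expected the less tightly held lone pair on sulfur to lift the diene orbital more than the methoxy group would. The forecaster judged that the methyl group would be only a weak donor. The forecaster expected that the nitro group would deplete C2 and leave both partners electron-poor and poorly matched. The forecaster expected the barriers to rise from the methylthio member through the methoxy member and the methyl member to the nitro member.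

Now the barriers. The level is ωB97M-V/def2-TZVP//B3LYP-D3(BJ)/def2-SVP in the gas phase and the energies are given in electronic energy, unless something else is named; a barrier is counted from the separated molecules. The blind forecast that the barriers would rise in the order the methylthio member, the methoxy member, the methyl member and the nitro member holds: in rising order of the barrier in electronic energy above the separated molecules at ωB97M-V/def2-TZVP//B3LYP-D3(BJ)/def2-SVP in the gas phase: the methylthio member, 9.8 kcal/mol; the methoxy member, 11.3 kcal/mol; the methyl member, 12.5 kcal/mol; the nitro member, 14.4 kcal/mol. Across the four dienes the calculation gives a range of 4.6 kcal/mol between the lowest and the highest value of the barrier in electronic energy above the separated molecules at ωB97M-V/def2-TZVP//B3LYP-D3(BJ)/def2-SVP in the gas phase in the series.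

Which reaction energies stand beside these barriers? In rising order of the reaction energy in electronic energy between the separate, relaxed molecules of the two sides at ωB97M-V/def2-TZVP//B3LYP-D3(BJ)/def2-SVP in the gas phase: the nitro member, -47.2 kcal/mol, and the methylthio member, -46.3 kcal/mol, and the methyl member, -46.2 kcal/mol, about the same; the methoxy member, -44.1 kcal/mol.

Next come the bonds themselves. By bond order is meant the Wiberg bond order in the IAO basis, at B3LYP-D3(BJ)/def2-SVP. The transition state is early in all four members. How evenly do the two new bonds change? In rising order of the synchronicity at the transition state: the methoxy member, 0.49, and the methylthio member, 0.50, about the same; the methyl member, 0.64; the nitro member, 0.71.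

How far has each new bond come? Bond by bond, C2-C3 has covered 43% of the way to its product bond order at the transition state of the methyl member, and C9-C6 has covered 20% of the way to its product bond order. Then C2-C3 has covered 45% of the way to its product bond order at the transition state of the methoxy member, while C9-C6 has covered 15% of the way to its product bond order. With the nitrogen-bound group, C2-C3 has covered 42% of the way to its product bond order at the transition state of the nitro member, and C9-C6 has covered 23% of the way to its product bond order. C2-C3 has covered 46% of the way to its product bond order at the transition state of the methylthio member, while C9-C6 has covered 15% of the way to its product bond order.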